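Let us start with what the drawing gives us. The reaction as drawn is `[CH:9]#[N+:6][NH-:7].CCO[C:3]1=[CH:8]CCC1>>CCO[C@@:3]12CCC[C@@H:8]1[NH:7][N:6]=[CH:9]2`. On the left we have a chain of three atoms: C9 carries one hydrogen and is triple-bonded to N6, N6 bears the formal positive charge, and N7 carries one hydrogen and the formal negative charge. The other molecule is a five-membered carbon ring with one double bond in it, C3 to C8. C3 carries the ethoxy group through its oxygen and has a ring methylene next to it. C8 carries one hydrogen and also has a ring methylene next to it.

As drawn, from left to right, this step is a 1,3-dipolar cycloaddition of a nitrile imine to an alkene.

Reading across to the right, two bonds form: C9-C3 and N7-C8. The atoms C3, C9, N6, N7 and C8 make up a new five-membered ring, and it shares C3-C8 with the old ring. C3-C8 drops to a single bond. C9-N6 is drawn triple on the left and double on the right. On the right, C3 holds the ethoxy group, C9, C8 and a ring methylene, and C8 holds N7, its hydrogen, C3 and a ring methylene. N7 keeps its hydrogen, and the formal charges are gone from the drawing.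

The drawing leaves the energies open, and the distances along the way too. Two conventions go on the board now. Unless the sentence names something else, read every energy as electronic energy at B3LYP-D3(BJ)/def2-SVP in the gas phase and every barrier as measured from the complex of the two partners. By bond order is meant the Wiberg bond order in the IAO basis, by charge the IAO charge.

We walk the path from the reactant end with our eyes on C9-C3 and N7-C8, and at 26% of the stretch of the path in which the bonds change, the electronic energy at B3LYP-D3(BJ)/def2-SVP in the gas phase is 15.8 kcal/mol above the complex of the two partners, with C9-C3 at 2.29 Å (bond order 0.23), N7-C8 at 2.47 Å (0.19).

Where does the transition state lie on that stretch? The transition state lies at 30% of the stretch of the path in which the bonds change.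

How high does it stand? The calculation gives a barrier that comes to 16.0 kcal/mol in electronic energy above the complex of the two partners at B3LYP-D3(BJ)/def2-SVP in the gas phase. Beside it we write a barrier that comes to 17.2 kcal/mol in electronic energy above the complex of the two partners at ωB97M-V/def2-TZVP//B3LYP-D3(BJ)/def2-SVP in the gas phase.

Is this transition state early or late? Early or late is judged here by the bond orders: on average the two forming bonds have come 26% of their way at the transition state (early under 40%, late over 60%), which makes it early; the place on the way, in per cent of the stretch, is a second measure. The path runs in one stage.

What do C9-C3 and N7-C8 look like on the other side of the saddle? At 98% of the stretch of the path in which the bonds change, the electronic energy at B3LYP-D3(BJ)/def2-SVP in the gas phase is 39.8 kcal/mol below the complex of the two partners, with C9-C3 at 1.56 Å (bond order 0.95), N7-C8 at 1.70 Å (0.89).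

At 98% of that stretch the path is not yet at its end: the energy there lies 12.5 kcal/mol above the minimum at the product end of the path. The step carries a -52.3 kcal/mol reaction energy in electronic energy between the minima at the two ends of the path at B3LYP-D3(BJ)/def2-SVP in the gas phase.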